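Let us begin with what hangs on each reacting atom in `C=[C:7]([C:6](C)=O)/[C:8](C)=[C:3](\C)O>>C=[C:7]=[C:8](C)[C@@:3](C)(O)[C:6](C)=O`. C3 carries a methyl group and a hydroxyl group, and a double bond joins it to C8. C8 carries a methyl group of its own and is joined to C7. C7 carries the methylene end and the acetyl group, whose carbonyl carbon is C6. So C7 has a double bond to the methylene end, and C6 and C8, its two other neighbours, each have a double bond of their own.

Now we read the right-hand side. The acetyl group sits on C3, which is bonded there to a methyl group, the hydroxyl group, C6 and C8. C7 stands between two double bonds, one to the methylene end and one to C8: the product is an allene. The acetyl group has moved from C7 to C3, across C8. C3-C6 forms and C6-C7 breaks. C8-C7 rises to a double bond and C3-C8 drops to a single bond. At the saddle point, C3, C6, C7 and C8 form a ring of four atoms.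

The saddle point and the minima on both sides are optimised at B3LYP-D3(BJ)/def2-SVP in gas phase, and every other level is a single point on those geometries. How high is this saddle point at each level? And how far apart do the levels place it?

Energies are given in electronic energy at B3LYP-D3(BJ)/def2-SVP in the gas phase, unless something else is named, and a barrier is counted from the minimum at the reactant end of the path. For the migration of the acetyl group, the calculation finds a 73.9 kcal/mol barrier in electronic energy above the minimum at the reactant end of the path at B3LYP-D3(BJ)/def2-SVP in the gas phase. The first single point yields a 74.0 kcal/mol barrier in electronic energy above the minimum at the reactant end of the path at B3LYP/def2-SVP//B3LYP-D3(BJ)/def2-SVP in the gas phase. The second brings a 77.4 kcal/mol barrier in electronic energy above the minimum at the reactant end of the path at M06-2X/def2-TZVP//B3LYP-D3(BJ)/def2-SVP in the gas phase. The third has a 77.5 kcal/mol barrier in electronic energy above the minimum at the reactant end of the path at ωB97M-V/def2-TZVP//B3LYP-D3(BJ)/def2-SVP in the gas phase.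

What separates the two ends of the path, with the allene `C=C=C(C)[C@@](C)(O)C(C)=O` at the far end? We start again from the level of the geometries, with a reaction energy in electronic energy between the minima at the two ends of the path at B3LYP-D3(BJ)/def2-SVP in the gas phase that comes to 17.2 kcal/mol. The first single point yields a reaction energy in electronic energy between the minima at the two ends of the path at B3LYP/def2-SVP//B3LYP-D3(BJ)/def2-SVP in the gas phase that comes to 17.1 kcal/mol. The second brings a reaction energy in electronic energy between the minima at the two ends of the path at M06-2X/def2-TZVP//B3LYP-D3(BJ)/def2-SVP in the gas phase that comes to 14.8 kcal/mol. The third has a reaction energy in electronic energy between the minima at the two ends of the path at ωB97M-V/def2-TZVP//B3LYP-D3(BJ)/def2-SVP in the gas phase that comes to 15.2 kcal/mol.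

How far does each single point stand from the barrier at the level of the geometries? We keep the same order. Going from B3LYP-D3(BJ)/def2-SVP to B3LYP/def2-SVP//B3LYP-D3(BJ)/def2-SVP, in electronic energy in the gas phase, moves the barrier, counted from the minimum at the reactant end of the path, by 0.2 kcal/mol, which counts as about the same. Next, going from B3LYP-D3(BJ)/def2-SVP to M06-2X/def2-TZVP//B3LYP-D3(BJ)/def2-SVP, in electronic energy in the gas phase, raises the barrier, counted from the minimum at the reactant end of the path, by 3.5 kcal/mol. Finally, going from B3LYP-D3(BJ)/def2-SVP to ωB97M-V/def2-TZVP//B3LYP-D3(BJ)/def2-SVP, in electronic energy in the gas phase, raises the barrier, counted from the minimum at the reactant end of the path, by 3.7 kcal/mol.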